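`CC[C@@:4]1(C2CC2)[CH2:5][C:2](=O)[O:7]1>>CC[C:4](C1CC1)=[CH2:5].O=[C:2]=[O:7]`

`CC[C@@:4]1(c2ccc(Br)cc2)[CH2:5][C:2](=O)[O:7]1>>CC[C:4](c1ccc(Br)cc1)=[CH2:5].O=[C:2]=[O:7]`

The two reactions drawn here belong to one class: read from left to right, each is a loss of carbon dioxide from a beta-lactone ([2+2] cycloreversion to an alkene).

The cyclopropyl member and the 4-bromophenyl member both start from a beta-lactone, a four-membered ring of three carbons and one oxygen. In each reactant, C2 is the carbonyl carbon, bonded to the ring oxygen O7 and to the methylene carbon C5. C4 closes the ring between C5 and O7; it is a quaternary carbon and carries an ethyl group in both members. Two ring bonds break, C5-C2 and C4-O7. C5-C4 rises to a double bond, and O7-C2 rises to a double bond. The one group that differs is the other substituent on C4: a cyclopropyl ring in the cyclopropyl member, and a benzene ring with bromine para to its bond to C4 in the 4-bromophenyl member. This group sits directly on C4, an atom that loses its bond to O7, and it is bonded to no other ring atom. The products are carbon dioxide, formed from C2, O7 and the carbonyl oxygen, and an alkene whose C4 bears the ethyl group and the varied group and whose C5 is a terminal methylene.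

The energies at both levels rest on the geometries optimised at B3LYP-D3(BJ)/def2-SVP; the kind of energy and the medium stay the same throughout: electronic energy, in the gas phase; no lower barrier is named where the two lie within 1.0 kcal/mol; either member's barrier starts from the reactant at its lowest located minimum. The barriers at B3LYP-D3(BJ)/def2-SVP are 31.4 kcal/mol for the cyclopropyl member and 31.8 kcal/mol for the 4-bromophenyl member; with 0.4 kcal/mol between the two, the barriers are too close to call. At B3LYP-D3(BJ)/def2-TZVP one finds a barrier of 26.7 kcal/mol for the cyclopropyl member and of 27.9 kcal/mol for the 4-bromophenyl member; the gap is 1.2 kcal/mol, and the lower barrier is the cyclopropyl member's. Between B3LYP-D3(BJ)/def2-SVP and B3LYP-D3(BJ)/def2-TZVP the two barriers move by -4.7 kcal/mol (the cyclopropyl member) and -3.9 kcal/mol (the 4-bromophenyl member); the 4-bromophenyl member's barrier less the cyclopropyl member's makes a gap of +0.4 kcal/mol before the change and of +1.2 kcal/mol after, a move of 0.8 kcal/mol. For the 196 pairs counted in this class, which 106 reactions make up, a single barrier moves by a median of 3.4 kcal/mol, the gap of a pair by a median of 0.5 kcal/mol, signs left aside; eight of ten gaps keep within 1.0 kcal/mol; of the 151 pairs whose gap is called at B3LYP-D3(BJ)/def2-SVP, the order is kept at B3LYP-D3(BJ)/def2-TZVP by 140, turned round by none and too close to call for 11; the count holds this pair too. With a further pair of the class in view, the estimate of the gap at B3LYP-D3(BJ)/def2-TZVP is the gap at B3LYP-D3(BJ)/def2-SVP, to within 1.0 kcal/mol in eight cases of ten; against a gap's 0.5 kcal/mol, a barrier's own median move is 3.4 kcal/mol: twice as much or more; these numbers are on the change of level alone, not on how true either level is. Worked on this pair: a move of 0.8 kcal/mol, within the 1.0 kcal/mol that eight of ten keep; and an order that cannot be called at B3LYP-D3(BJ)/def2-SVP is called at B3LYP-D3(BJ)/def2-TZVP: the lower barrier is the cyclopropyl member's.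

How often such an estimate holds was counted on some computed cases of the class; for further cases it may hold less often.

On the same geometries the more reliable ωB97M-V/def2-TZVP gives barriers of 35.6 kcal/mol for the cyclopropyl member and 38.8 kcal/mol for the 4-bromophenyl member.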